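Which bonds have to be made and broken in `CCC(=O)/[C:6]([CH3:3])=[CH:7]/[C:4](C)=[O:9]>>CCC(=O)[C:6](=[CH2:3])/[CH:7]=[C:4](/C)[OH:9]`? H3-O9 has to form and H3-C3 has to break, which passes H3 from C3 to O9.

The step drawn here, read from left to right, is a [1,5] sigmatropic shift of hydrogen from a methyl group, cis to the carbonyl group, to the oxygen of an enone or enal, giving a dienol.

What is the reactant? It is an unsaturated diketone with a double bond between C6 and C7. C3 is a methyl carbon on C6, and H3 is one of its three hydrogens. C6 also carries a propanoyl group. C7 carries one hydrogen and C4, the carbonyl carbon of an acetyl group, whose oxygen is O9.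

What links C3 to O9? The chain runs from C3 through C6, C7 and C4.

What changes along that chain? C3-C6 rises to a double bond, C6-C7 drops to a single bond, C7-C4 rises to a double bond and C4-O9 drops to a single bond.

What is new in the product? C3 now bears two hydrogens as a methylene end, and O9 bears the former H3 as a hydroxyl group on C4.

Both barriers are electronic energies in the gas phase, counted from the reactant at its lowest located minimum, on geometries from B3LYP-D3(BJ)/def2-SVP.

Between M06-2X/def2-TZVP and ωB97M-V/def2-TZVP this step's barrier moves by +0.7 kcal/mol: from 30.0 kcal/mol to 30.7 kcal/mol.

The moves of 225 steps computed alike in its class have the median +0.5 kcal/mol; between +0.2 kcal/mol and +0.8 kcal/mol fall eight of ten moves: this step lies inside that span.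

Take the barrier at M06-2X/def2-TZVP of a next step computed alike and add the median of its class; the barrier at ωB97M-V/def2-TZVP should lie within 0.3 kcal/mol of that: in eight of ten cases or more a counted step stayed within the allowance.

By themselves this step's two barriers differ by 0.7 kcal/mol; with the median added the sum reads 30.5 kcal/mol and misses by 0.2 kcal/mol: within the allowance.

This step is itself among the 225 steps counted.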